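`COC(OC)/[N:5]=[C:7](\C)[O:6][C:8](C)=O>>COC(OC)[N:5]([C:7](C)=[O:6])[C:8](C)=O`

`COC/[N:5]=[C:7](\C)[O:6][C:8](C)=O>>COC[N:5]([C:7](C)=[O:6])[C:8](C)=O`

The two reactions shown share their class: either one, taken from left to right as drawn, is a Mumm rearrangement.

The single change between the two structures lies on the carbon attached to N5: in the dimethoxymethyl member that carbon bears two methoxy groups and one hydrogen, in the methoxymethyl member one methoxy group and two hydrogens. On the left-hand side of each reaction stands an open-chain molecule in which N5 is doubly bonded to C7. C7 carries a methyl group and O6, and O6 carries the acetyl group whose carbonyl carbon is C8. On the right-hand side stands an isomer of that molecule: N5 bears two acetyl groups, one built on C7 with O6 as its carbonyl oxygen, the other built on C8. In both members the right-hand side has the N5-C8 bond, which the left-hand side lacks, and the O6-C8 bond is gone. C7-N5 drops to a single bond, and C7-O6 rises to a double bond. The varied group is bonded directly to N5 on each side, and thus stands on an atom whose bonds change: on the left N5 links it to C7 alone, on the right to C7 and C8.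

Reactants and products keep their gas-phase structures, and the solvent model is applied to these in a single-point calculation; only the medium changes; the reaction energies stay electronic and at B3LYP-D3(BJ)/def2-SVP; one definition serves both members: right-hand side less left-hand side, taken between the reactant and the product, each at its lowest located minimum; reaction energies are ranked with their signs, the more negative being the lower, and not ranked at 1.0 kcal/mol or less apart.

Taken in the gas phase, the reaction energy is -18.5 kcal/mol in the dimethoxymethyl member's case and -20.4 kcal/mol in the methoxymethyl member's; the two differ by 1.9 kcal/mol, with the methoxymethyl member the lower.

In a conductor-like polarizable continuum model of acetonitrile the dimethoxymethyl member shows a reaction energy of -17.9 kcal/mol, the methoxymethyl member one of -20.5 kcal/mol; the methoxymethyl member's reaction energy is the lower of the two, by 2.6 kcal/mol.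

The methoxymethyl member's reaction energy less the dimethoxymethyl member's equals the energy of an exchange on paper, in which the methoxymethyl member's reaction runs forwards and the dimethoxymethyl member's backwards.

As the medium changes, the dimethoxymethyl member's reaction energy shifts by +0.6 kcal/mol, the methoxymethyl member's by -0.1 kcal/mol; with its sign, the difference is -1.9 kcal/mol before and -2.6 kcal/mol after the change, 0.7 kcal/mol apart.

The count for this class covers 136 pairs built from 109 reactions: a pair's difference changes by a median of 0.7 kcal/mol, against 0.9 kcal/mol for a reaction energy alone, both as sizes; in eight pairs out of ten the change is 1.2 kcal/mol or less; for the 96 pairs that can be ranked in the gas phase, the ranking in the conductor-like model of acetonitrile is the same in 92, reversed in none and too close to call in 4; this pair is part of that count.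

If the pair is a new one of this class, take the difference as it stands in the gas phase and use that value in the conductor-like model of acetonitrile: eight pairs out of ten stay within 1.2 kcal/mol; the lower member stays the lower in 92 of 96 pairs that can be ranked; for a single reaction energy the median shift is 0.9 kcal/mol, above the difference's 0.7 kcal/mol yet under two times that; agreement between the two settings is counted; the accuracy of the continuum model is a separate matter.

In this pair the difference changes by 0.7 kcal/mol, within the rule's 1.2 kcal/mol; the ranking is the same both times: the methoxymethyl member lies lower in the gas phase and in the conductor-like model of acetonitrile.

How often such an estimate holds was counted on some computed cases of the class; for further cases it may hold less often.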